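Let us start with what the forecaster could see and what it could not. It had the two drawn structures, `C=CO/C(C)=N\N` and `C/C(CC=O)=N/N`, the list of bonds that change, the method and the medium. It had no geometry of the saddle point and no energy at all.

We can read the same things off the board. In the labelled reaction `C/[C:1](=N/N)[O:3][CH:2]=[CH2:8]>>C/[C:1](=N/N)[CH2:8][CH:2]=[O:3]` the carbon C1 carries a methyl group and a double bond to nitrogen, and that nitrogen carries an amino group. C1 sits on the oxygen O3 of a vinyl ether. C1-O3 breaks and C1-C8 forms. C2-O3 rises to a double bond, and C2-C8 drops to a single bond. The reacting atoms are C1, O3, C2 and C8, and they make a ring of four atoms at the transition state.

Now the forecast. The forecaster reasoned that a shift of a carbon group through so small a ring should be orbitally disfavoured, so the barrier should be high. It expected some relief from the migrating group. The forecaster thought that the amino nitrogen could push electron density toward C1, and that the oxygen-carbon-carbon unit would take on enolate character. It expected a polarised saddle point that would cost less than a nonpolar alkyl shift, but that would still have to pay for the small ring and for disrupting the vinyl double bond. For the geometry, the forecaster argued that the ring should keep both partial bonds long without letting them go extremely long. It expected the breaking bond to be stretched beyond a normal single bond, and it expected the forming bond to be somewhat longer still. The forecaster assumed that the reaction would be close to thermoneutral, so it expected a transition state that would be neither early nor late.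

We turn to the computed structure, and we take the geometry bond by bond. The carbon-oxygen bond starts from a C1-O3 distance of 1.40 Å at the reactant end of the path. At the saddle point the optimised structure has a C1-O3 distance of 2.03 Å at the transition state. On this bond, the forecast of 1.95 Å for C1-O3 came out 0.08 Å too short, which counts as a hit. The new carbon-carbon contact comes next, and we find a C1-C8 distance of 2.25 Å. The forecast of 2.10 Å for C1-C8 came out 0.15 Å too short, which counts as a hit. The saddle point itself carries a single imaginary frequency of 708i cm-1.

How far along are the two bonds? A word on definitions: by bond order is meant the Wiberg bond order in the IAO basis, by charge the IAO charge, at B3LYP-D3(BJ)/def2-SVP. In the calculation C1-O3 has covered 67% of the way to its product bond order at the transition state, and C1-C8 has covered 31% of the way to its product bond order. Across the pair, on average the two forming and breaking bonds stand at 49% of their change in bond order. As to where the saddle point lies on the path, the blind forecast that the transition state would be central holds: this is a central transition state.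

That leaves the energies, and we fix the convention once: the level is M06-2X/def2-TZVP//B3LYP-D3(BJ)/def2-SVP in the gas phase and the energies are given in electronic energy, unless something else is named; a barrier is counted from the minimum at the reactant end of the path. Between the two ends we have a reaction energy in electronic energy between the minima at the two ends of the path at M06-2X/def2-TZVP//B3LYP-D3(BJ)/def2-SVP in the gas phase that comes to -10.1 kcal/mol. At this level the reaction runs further downhill than the forecaster's guess of close to thermoneutral. How high is the climb? The calculation gives a barrier of 61.5 kcal/mol in electronic energy above the minimum at the reactant end of the path at M06-2X/def2-TZVP//B3LYP-D3(BJ)/def2-SVP in the gas phase. Against that number, the blind forecast of 44.0 kcal/mol for the barrier in electronic energy above the minimum at the reactant end of the path at M06-2X/def2-TZVP//B3LYP-D3(BJ)/def2-SVP in the gas phase came out 17.5 kcal/mol too low.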